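`C[C:9]#[N+:8][CH2-:4].CCC/[CH:2]=[CH:7]\C`

Two bonds have to be made, C9-C7 and C4-C2, and none has to be broken; the reaction as drawn is `C[C:9]#[N+:8][CH2-:4].CCC/[CH:2]=[CH:7]\C>>CCC[C@H:2]1[CH2:4][N:8]=[C:9](C)[C@H:7]1C`. The step drawn here, read from left to right, is a 1,3-dipolar cycloaddition of a nitrile ylide to an alkene. I take the partners one at a time. In `[CH2-:4][N+:8]#[C:9]C` the chain runs from a methyl group through C9 to N8 and on to the methylene end, C4. The drawing puts a formal positive charge on N8 and a formal negative charge on C4. In `C/[CH:7]=[CH:2]\CCC` the double bond joins C2 and C7. C2 carries the propyl group. C7 carries a methyl group. Now I pair the ends. C4 bonds to C2 and C9 bonds to C7, so a ring closes. C7-C2 drops to a single bond, and N8-C9 drops from a triple to a double bond. I check this against the product, `CCC[C@H:2]1[CH2:4][N:8]=[C:9](C)[C@H:7]1C`. It holds a five-membered ring. I walk round that ring: C2, C4, N8, C9, C7, and back to C2. The propyl group stays on C2 and the methyl group stays on C7. The ring also holds a carbon-nitrogen double bond. The atom count works, and I move on to the path.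

Before I count anything, unless something else is named, barriers are counted from the complex of the two partners and given in electronic energy, in the gas phase, at B3LYP-D3(BJ)/def2-SVP. Bond orders are Wiberg bond orders in the IAO basis. I look at C9-C7 and C4-C2. 2% of the way along the stretch of the path in which the bonds change, the electronic energy at B3LYP-D3(BJ)/def2-SVP in the gas phase lies 7.1 kcal/mol above the complex of the two partners; C9-C7 measures 2.74 Å (bond order 0.05), C4-C2 measures 3.00 Å (0.05).

Do C9-C7 and C4-C2 change together or one after the other? Along the path C4-C2 and C9-C7 change together.

Where does the transition state lie? The transition state lies at 38% of the stretch of the path in which the bonds change. In the calculation, the step has a barrier of 11.6 kcal/mol in electronic energy above the complex of the two partners at B3LYP-D3(BJ)/def2-SVP in the gas phase. Beside that stands a barrier of 12.7 kcal/mol in electronic energy above the complex of the two partners at ωB97M-V/def2-TZVP//B3LYP-D3(BJ)/def2-SVP in the gas phase.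

How far have the two forming bonds come at the transition state? The two forming bonds have made 24% of their change in bond order at the transition state, on average: by that measure (under 40% early, over 60% late) it is early; where it lies on the way, in per cent of the stretch, is another measure. I read C9-C7 and C4-C2 again, at that same place. 38% of the way along the stretch of the path in which the bonds change, the electronic energy at B3LYP-D3(BJ)/def2-SVP in the gas phase lies 11.6 kcal/mol above the complex of the two partners; C9-C7 measures 2.40 Å (bond order 0.24), C4-C2 measures 2.54 Å (0.23). At 38% of that stretch the path is not yet at its end: the energy there lies 75.7 kcal/mol above the minimum at the product end of the path. The step as a whole has a reaction energy that comes to -64.1 kcal/mol in electronic energy between the minima at the two ends of the path at B3LYP-D3(BJ)/def2-SVP in the gas phase. B3LYP-D3(BJ)/def2-SVP puts this step's reaction energy too high: on the same geometries ωB97M-V/def2-TZVP gives -72.9 kcal/mol.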